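`c1cc2c(O[C@H](/C(N)=[N:7]/[CH2:1])CO2)cc1.[CH2:6]=[CH:4]C(=O)OC`

The forecaster thought of the radical centre at C1 on seeing the two structures. The reaction as drawn is `c1cc2c(O[C@H](/C(N)=[N:7]/[CH2:1])CO2)cc1.[CH2:6]=[CH:4]C(=O)OC>>c12ccccc2OC[C@H](O1)/C(N)=[N:7]/[CH2:1][CH2:6][CH:4]C(OC)=O`. What happens here is an attack of a carbon radical on an alkene that bears an acceptor group. In the substrate, C1 is a methylene end bonded to N7, and N7 is double-bonded to a carbon that also bears an amino group. In the methyl acrylate, C4 carries the ester group and C6 is the terminal carbon of the alkene. In the product, C1 and C6 are bonded, and C4 bears the unpaired electron beside the ester group. C1-C6 is the one bond that forms, and C6-C4 becomes a single bond.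

The forecaster reasoned that the unpaired electron at C1 could delocalise through N7 into the carbon-nitrogen double bond. That delocalisation should stabilise the radical, and part of the stabilisation should be lost at the transition state, which would raise the barrier. The forecaster judged the radical nucleophilic and the methyl acrylate electron-poor. Polar charge transfer from the radical into the acceptor should then lower the barrier again. The forecaster assumed an electronic barrier counted from the associated partners. It reasoned that such partners would lose little translational entropy at the saddle point. Tightening of the soft modes between them should add a further amount to the free energy. The forecaster expected a clearly exothermic step and therefore an early transition state. The stabilised radical should place it somewhat later than for a reactive alkyl radical. That balance should set the length of the forming C1-C6 bond.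

Counting starts at the complex of the two partners, in gas-phase free energy (low modes after Grimme, 298 K, 1 atm). The origin of both geometries and energies is a neural network potential, OrbMol v2. The step has a barrier that comes to 10.3 kcal/mol, and the blind forecast of 10.0 kcal/mol for the barrier came out 0.3 kcal/mol too low. For the step as a whole the computation gives a reaction energy of -9.4 kcal/mol between the minima at either end. The alkene part of the methyl acrylate shows C6-C4 at 1.32 Å at the path's start, a C6-C4 distance of 1.36 Å in the transition structure and a C6-C4 distance of 1.48 Å at the path's end. On the substrate side the geometry has N7-C1 measuring 1.32 Å in the path's first minimum, an N7-C1 distance of 1.35 Å at the saddle and an N7-C1 distance of 1.45 Å at the path's end. The new bond shows C1-C6 measuring 1.55 Å at the path's product end. The saddle point carries C1-C6 at 2.21 Å at the transition state, and the guess of 2.27 Å for C1-C6 lay 0.06 Å too long. The start is one located arrangement of the partners, in one conformer, which need not be the lowest. The potential was built to copy ωB97M-V in def2-TZVPD.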